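`O=C(C(F)(F)F)[C@@H:4]1[CH2:1][C:7](=O)[O:3]1>>O=[C:7]=[O:3].O=C(C(F)(F)F)[CH:4]=[CH2:1]`

`CCC[C@H:4]1[CH2:1][C:7](=O)[O:3]1>>CCC[CH:4]=[CH2:1].O=[C:7]=[O:3]`

The pair shown is made of two reactions of a single class: from left to right as drawn, a loss of carbon dioxide from a beta-lactone ([2+2] cycloreversion to an alkene) each time.

One group is swapped between the two lactones: the trifluoroacetyl member has a trifluoroacetyl group on C4, and the propyl member has a propyl group there. The left-hand side of each reaction is a single molecule built on a four-membered ring of three carbons and one oxygen. The ring atoms are C1, C4, C7 and O3, and C7 is the lactone carbonyl carbon. The right-hand side of each reaction is two molecules, carbon dioxide and an alkene. In both members, C1-C7 and C4-O3 are lost. C1-C4 rises to a double bond, the one in the alkene, and O3-C7 rises to a double bond, one of the two in carbon dioxide. The swapped group sits directly on C4, an atom whose bonds change, on both sides of each reaction. On the left, C4 carries it alongside O3 and C1. On the right, C4 is the substituted end of the alkene and C1 is its methylene end. In the trifluoroacetyl member, the atom bonded to C4 is a ketone carbonyl carbon bearing a trifluoromethyl group. In the propyl member, it is the methylene carbon of a three-carbon chain.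

The same structures, those optimised at B3LYP-D3(BJ)/def2-SVP, are used at both levels; what is compared throughout is the electronic reaction energy in the gas phase; both reaction energies are defined alike: the difference between the separate, relaxed molecules of the two sides, with the left-hand side subtracted; which member has the lower, that is the more negative, reaction energy is said only for differences above 1.0 kcal/mol.

For the reaction energy at B3LYP-D3(BJ)/def2-SVP the calculation returns -16.1 kcal/mol for the trifluoroacetyl member and -6.9 kcal/mol for the propyl member; the difference comes to 9.2 kcal/mol, and the lower value belongs to the trifluoroacetyl member.

At B3LYP-D3(BJ)/def2-TZVP the reaction energy of the trifluoroacetyl member is -21.5 kcal/mol and that of the propyl member -12.1 kcal/mol; the trifluoroacetyl member's reaction energy is the lower of the two, by 9.4 kcal/mol.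

The difference, the propyl member's reaction energy less the trifluoroacetyl member's, is itself a reaction energy: that of a formal exchange, the propyl member's reaction run forwards and the trifluoroacetyl member's run backwards.

The trifluoroacetyl member's reaction energy shifts by -5.4 kcal/mol between B3LYP-D3(BJ)/def2-SVP and B3LYP-D3(BJ)/def2-TZVP; the propyl member's shifts by -5.2 kcal/mol; the difference was +9.2 kcal/mol and becomes +9.4 kcal/mol: a change of 0.2 kcal/mol.

For this class the count runs over 196 pairs, which draw on 106 reactions: the median sizes are 5.7 kcal/mol for the shift of a reaction energy and 0.3 kcal/mol for the change of a difference; in eight pairs out of ten the change stays at 0.6 kcal/mol or less; a lower member is named at B3LYP-D3(BJ)/def2-SVP in 140 pairs; at B3LYP-D3(BJ)/def2-TZVP that member stays lower in 133, gives way in none, and the call is too close in 7; this pair was itself counted.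

For a pair of the class that was not counted, the difference at B3LYP-D3(BJ)/def2-SVP is kept as the estimate at B3LYP-D3(BJ)/def2-TZVP, with 0.6 kcal/mol either way covering eight cases out of ten; in 133 of the 140 ranked pairs the lower member stays the same; one reaction energy alone shifts by 5.7 kcal/mol in the median, at least double the 0.3 kcal/mol of a difference; whether either level is right in itself, these counts do not say.

In this pair the difference changes by 0.2 kcal/mol, within the rule's 0.6 kcal/mol; and the trifluoroacetyl member keeps the lower reaction energy from B3LYP-D3(BJ)/def2-SVP to B3LYP-D3(BJ)/def2-TZVP.

How often such an estimate holds was counted on some computed cases of the class; for further cases it may hold less often.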